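In `O=[C:5]=[CH2:1].FC(F)(F)C=[C:9]=[O:6]>>O=[C:5]1[CH2:1]/[C:9](=C\C(F)(F)F)[O:6]1`, the bonds to be made are C1-C9 and C5-O6, and the bonds that drop to a single bond are C1-C5 and C9-O6. As drawn, from left to right, this step is a [2+2] cycloaddition of two ketenes to a 4-alkylidene beta-lactone (the diketene type). The molecule `[CH2:1]=[C:5]=O` is the parent ketene: its methylene end, C1, bears two hydrogens and is double-bonded to the central carbon C5, which also carries a doubly bonded oxygen without a label. The molecule `[O:6]=[C:9]=CC(F)(F)F` is a substituted ketene: its central carbon C9 is double-bonded to the labelled oxygen O6 on one side and to an unlabelled methine carbon on the other, and that methine carbon carries one hydrogen and the trifluoromethyl group. Each molecule thus offers two cumulated double bonds, and the reaction engages one of each pair: the carbon-carbon double bond C1-C5 of the parent ketene and the carbon-oxygen double bond C9-O6 of the substituted ketene. C1-C9 joins the methylene end of one molecule to the central carbon of the other, and C5-O6 joins the remaining central carbon to the labelled oxygen. The new ring has four atoms: C5, C1, C9 and O6. In it, C5 bears its carbonyl oxygen outside the ring, C1 stays a methylene group between two ring carbons, and C9 bears the double bond to the methine carbon, which as drawn places the trifluoromethyl group cis to C1. Electronic energies in the gas phase, barriers from the separated molecules; both levels on geometries from B3LYP-D3(BJ)/def2-SVP. 15.4 kcal/mol at M06-2X/def2-TZVP, 14.6 kcal/mol at ωB97M-V/def2-TZVP: this step's barrier moves by -0.8 kcal/mol between the two. Eight of ten of the 266 steps of its class computed alike show a move between -1.8 kcal/mol and -0.3 kcal/mol, with a median of -0.9 kcal/mol: this step lies inside that span. The barrier at M06-2X/def2-TZVP with the class's median added came within 0.9 kcal/mol of the barrier at ωB97M-V/def2-TZVP in eight of ten or more of these steps: allow for as much on a next step of the class. This step's own sum, 14.5 kcal/mol, misses its barrier at ωB97M-V/def2-TZVP by 0.1 kcal/mol: within the allowance.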